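`FC(F)[c:9]1nc[cH:6][n:1][n:8]1.COc1ccc([C:4]#[CH:3])cc1`

Two bonds have to be made, C9-C3 and C6-C4, and two have to be broken, C9-N8 and N1-C6, in this reaction: `FC(F)[c:9]1nc[cH:6][n:1][n:8]1.COc1ccc([C:4]#[CH:3])cc1>>COc1ccc(-[c:4]2[cH:6]cn[c:9](C(F)F)[cH:3]2)cc1.[N:1]#[N:8]`. Check that against the drawing before accepting anything. The ring of `FC(F)[c:9]1nc[cH:6][n:1][n:8]1` has six atoms, three of them nitrogen. C9 carries the difluoromethyl group, C6 carries a hydrogen, and N8 and N1 link them on one side, N8 on C9 and N1 on C6. The other way round the ring, a second route from C9 to C6 passes through one nitrogen and one carbon, so C9 and C6 stand at opposite ring positions. In `[CH:3]#[C:4]c1ccc(OC)cc1` the triple bond runs between C3, which bears the terminal hydrogen, and C4, which bears the para-methoxyphenyl group. The ring of `COc1ccc(-[c:4]2[cH:6]cn[c:9](C(F)F)[cH:3]2)cc1` also has six atoms, one of them nitrogen. In it C9, C3, C4 and C6 stand in an unbroken row. The drawing fixes the pairing: C3 is bonded to C9 and C4 to C6, and the para-methoxyphenyl group stays on C4. N1 and N8 leave as `N#N`.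

The step drawn here, read from left to right, is a Diels-Alder reaction of a triazine or pyridazine with an alkyne in which dinitrogen leaves in the same kinetic step. From the saddle point the path followed at this level leads down to the aromatic ring and dinitrogen and passes the bicyclic adduct's geometry without stopping at a minimum.

The drawing names the bonds; the path itself remains to be tested. Two conventions hold from here on. Unless something else is named, an energy here is an electronic energy at B3LYP-D3(BJ)/def2-SVP in the gas phase and a barrier is counted from the complex of the two partners. The bond orders are of Wiberg's kind, in the IAO basis and the charges are IAO charges.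

Where, then, does the transition state lie? The transition state lies at 14% of the stretch of the path in which the bonds change. What do C9-C3, C6-C4, C9-N8 and N1-C6 measure there? 14% of the way along the stretch of the path in which the bonds change, the electronic energy at B3LYP-D3(BJ)/def2-SVP in the gas phase lies 23.2 kcal/mol above the complex of the two partners; C9-C3 measures 2.01 Å (bond order 0.42), C6-C4 measures 2.40 Å (0.24), C9-N8 measures 1.39 Å (1.19), N1-C6 measures 1.37 Å (1.32). How high is that saddle point, really? The calculation gives a 23.2 kcal/mol barrier at B3LYP-D3(BJ)/def2-SVP in the gas phase, in electronic energy, above the complex of the two partners. Beside it stands a 25.6 kcal/mol barrier at ωB97M-V/def2-TZVP//B3LYP-D3(BJ)/def2-SVP in the gas phase, in electronic energy, above the complex of the two partners.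

How far along are the four bonds at that saddle point? At the transition state the four forming and breaking bonds stand, on average, at 19% of their change in bond order; under 40% counts as early and over 60% as late, so it is early; the per cent of the stretch measures something else, the place on the way. Now compare a forming bond with a breaking one: does C9-C3 stand ahead of N1-C6 at the transition state? At the transition state, C9-C3 is further along than N1-C6.

Do the two bonds at C9, C9-C3 and C9-N8, change together? Along the path C9-N8 lags behind C9-C3. And at C6, do C6-C4 and N1-C6 move as one? Along the path C6-C4 changes before N1-C6. The path runs in two stages through a single transition state, with no minimum between them.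

And what remains of C9-N8 and N1-C6 toward the close of the stretch? 98% of the way along the stretch of the path in which the bonds change, the electronic energy at B3LYP-D3(BJ)/def2-SVP in the gas phase lies 60.2 kcal/mol below the complex of the two partners; C9-C3 measures 1.41 Å (bond order 1.32), C6-C4 measures 1.42 Å (1.32), C9-N8 measures 2.26 Å (0.10), N1-C6 measures 2.31 Å (0.10). In the calculation, from the point at 98% of that stretch the energy has 37.2 kcal/mol yet to fall to the minimum at the product end of the path. Computed over the step as drawn, the figure is a -97.4 kcal/mol reaction energy at B3LYP-D3(BJ)/def2-SVP in the gas phase, in electronic energy, between the minima at the two ends of the path.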